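How much of the new ring bond exists at the top of the climb, and how high is that top?

The step as drawn is `CC(C)(C)/[CH:2]=[CH:7]/C(=[OH+])/[CH:8]=[CH:1]/F>>CC(C)(C)[C@@H:2]1[CH+:7]C(O)=[CH:8][C@H:1]1F`

The step drawn here, read from left to right, is a Nazarov cyclisation.

Which bonds have to change? One bond forms, C2-C1, and it joins the two ends of the open chain. C2 bears the tert-butyl group and C1 bears the fluorine. The product is a five-membered ring.

What happens to the double bonds? C2-C7 drops to a single bond, and C8-C1 drops to a single bond. The positive charge is drawn on the oxygen of the protonated carbonyl group in the reactant and on C7 in the product. The central carbon ends up bearing a hydroxyl group and a double bond to C8.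

What charges do the two ends of the new bond carry as the chain closes? The charges are IAO charges and the bond orders are of Wiberg's kind, in the IAO basis, at B3LYP-D3(BJ)/def2-SVP. The open chain has C2 with a charge of 0.02 e at the reactant end of the path and C1 with a charge of 0.28 e. The saddle point has C2 with a charge of -0.05 e at the transition state and C1 with a charge of 0.23 e.

How long is the new bond at that saddle point? The optimised structure has C2-C1 at 1.96 Å, and the closed ring has C2-C1 at 1.56 Å at the product end of the path.

How far has the bonding itself moved? C2-C1 has made 52% of its change in bond order at the transition state, with a bond order of 0.48 for C2-C1. The two bonds drawn double in the reactant show a bond order of 1.32 for C2-C7 and a bond order of 1.30 for C8-C1.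

Where does this point lie between the two ends of the step? This is a central transition state. Does anything else happen along the way? The path has a single stage.

How high is the climb? Unless something else is named, an energy here is a free energy (low modes after Grimme, 1 atm) at ωB97X-D/def2-TZVP on geometries from B3LYP-D3(BJ)/def2-SVP in the gas phase, and a barrier is counted from the reactant at its lowest located minimum. For this ring closure the calculation gives a 23.8 kcal/mol barrier in free energy (low modes after Grimme, 1 atm) above the reactant at its lowest located minimum at ωB97X-D/def2-TZVP//B3LYP-D3(BJ)/def2-SVP in the gas phase.

Where does the step end? The ring closure comes out with a 15.1 kcal/mol reaction energy in free energy (low modes after Grimme, 1 atm) between the separate, relaxed molecules of the two sides at ωB97X-D/def2-TZVP//B3LYP-D3(BJ)/def2-SVP in the gas phase.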